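`O=C[C:7](=[CH2:4])[CH2:6][S:9][C:5]#[N:3]>>O=C[C:7]([CH2:4][N:3]=[C:5]=[S:9])=[CH2:6]`

`C[Si](C)(C)O[C:7](=[CH2:4])[CH2:6][S:9][C:5]#[N:3]>>C[Si](C)(C)O[C:7]([CH2:4][N:3]=[C:5]=[S:9])=[CH2:6]`

As drawn, from left to right, either reaction is a [3,3]-sigmatropic rearrangement of an allylic cyanate or thiocyanate to an isocyanate or isothiocyanate.

What stays the same in both reactions is the reacting framework: an allyl unit of three carbons, C4, C7 and C6, with a thiocyanate attached through S9 at C6. C4 is a terminal methylene joined to C7 by a double bond; C6 is a methylene that carries S9; S9 is bonded to C5, and C5 to N3 by a triple bond. In the formyl member and the trimethylsiloxy member alike, the new bond N3-C4 forms and the bond S9-C6 breaks. The bonds between those ends are redrawn: C7-C4 drops to a single bond, C6-C7 rises to a double bond, C5-S9 rises to a double bond, and the triple bond N3-C5 becomes a double bond. The one change from member to member is the group on C7: a formyl group, attached through its carbon, in the formyl member, and a trimethylsiloxy group, attached through oxygen, in the trimethylsiloxy member. C7 is the central carbon of the allyl unit; as drawn it neither gains nor loses a bond, and it stands next to C4 and C6, the two carbons at which a bond forms and a bond breaks. The products are allylic isothiocyanates, each with N3 on C4 and a terminal methylene at C6, the group still on C7.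

Each structure is the one optimised at B3LYP-D3(BJ)/def2-SVP, whatever the level of its energy; no lower barrier is named where the two lie within 1.0 kcal/mol; either member's barrier starts from the reactant at its lowest located minimum; all barriers here are electronic energies in the gas phase. At B3LYP-D3(BJ)/def2-SVP the barrier is 20.1 kcal/mol for the formyl member and 20.6 kcal/mol for the trimethylsiloxy member; at 0.5 kcal/mol apart the two are too close to call. At ωB97M-V/def2-TZVP one finds a barrier of 27.9 kcal/mol for the formyl member and of 29.6 kcal/mol for the trimethylsiloxy member: the two lie 1.7 kcal/mol apart, and the formyl member has the lower barrier. With the change of level the formyl member's barrier moves by +7.8 kcal/mol and the trimethylsiloxy member's by +9.0 kcal/mol; with its sign, as the trimethylsiloxy member's barrier less the formyl member's, the gap reads +0.5 kcal/mol and then +1.7 kcal/mol: a move of 1.2 kcal/mol. Over 206 counted pairs, made of 148 reactions of this class, the sizes of the moves have these medians: 5.0 kcal/mol for a barrier, 0.7 kcal/mol for a gap; for eight of ten gaps the move is 1.5 kcal/mol or less; among the 141 pairs with a called gap at B3LYP-D3(BJ)/def2-SVP the order is the same at ωB97M-V/def2-TZVP for 126, the other way round for none and too close to call for 15; this pair is among those counted. As for a further pair of this class, the gap at B3LYP-D3(BJ)/def2-SVP carries over to ωB97M-V/def2-TZVP as it is, within 1.5 kcal/mol in eight cases of ten; the barriers themselves move at least twice as far: 5.0 kcal/mol in the median against 0.7 kcal/mol; how true either level is lies outside these numbers. With 1.2 kcal/mol, the move of this pair's gap lies within the 1.5 kcal/mol that eight of ten keep; at B3LYP-D3(BJ)/def2-SVP the two are too close to call; at ωB97M-V/def2-TZVP the formyl member has the lower barrier.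

How often such an estimate holds was counted on some computed cases of the class; for further cases it may hold less often.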